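I start with what the drawing shows. The diene is `C=C/C=C/F`. Its labelled form is `F/[CH:1]=[CH:3]/[CH:2]=[CH2:9]`. C1 carries the fluorine. C9 is the plain methylene end. C3 and C2 are the inner carbons. The partner is `C=CC(=O)N(C)C`, labelled `CN(C)C(=O)[CH:5]=[CH2:7]`. C5 carries the dimethylamide group. C7 is its methylene end.

Now the product, `CN(C)C(=O)[C@@H:5]1[C@@H:1](F)[CH:3]=[CH:2][CH2:9][CH2:7]1`. C1 is joined to C5 there. C9 is joined to C7. So two new bonds: C1-C5 forms, and C9-C7 forms. The fluorine-bearing carbon ends up next to the amide-bearing carbon. C2-C3 rises to a double bond. C9-C2 drops to a single bond. C3-C1 drops to a single bond. C7-C5 drops to a single bond. A cyclohexene results.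

At the saddle point the reacting atoms form a ring of six atoms. The diene is s-cis there, and the approach is exo.

The saddle point and the minima on both sides were optimised at B3LYP-D3(BJ)/def2-SVP. Every other level is a single point on those structures. How high is the barrier at the geometry's own level? What does each other level make of it?

I need a convention before any energy: what follows is electronic energy at B3LYP-D3(BJ)/def2-SVP in the gas phase wherever nothing else is named, with each barrier counted from the separated molecules.

For the climb to the saddle point I get a barrier of 7.5 kcal/mol in electronic energy above the separated molecules at B3LYP-D3(BJ)/def2-SVP in the gas phase. The cyclohexene side comes with a -48.5 kcal/mol reaction energy in electronic energy between the separate, relaxed molecules of the two sides at B3LYP-D3(BJ)/def2-SVP in the gas phase.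

Next I take the level of the same name without the correction term. There the computed climb is a barrier of 17.2 kcal/mol in electronic energy above the separated molecules at B3LYP/def2-SVP//B3LYP-D3(BJ)/def2-SVP in the gas phase. As for the shift, going from B3LYP-D3(BJ)/def2-SVP to B3LYP/def2-SVP//B3LYP-D3(BJ)/def2-SVP, in electronic energy in the gas phase, raises the barrier, counted from the separated molecules, by 9.7 kcal/mol. The two sides are linked by a -40.7 kcal/mol reaction energy in electronic energy between the separate, relaxed molecules of the two sides at B3LYP/def2-SVP//B3LYP-D3(BJ)/def2-SVP in the gas phase.

Then the remaining level. Its single points yield a barrier of 9.2 kcal/mol in electronic energy above the separated molecules at PBE0-D3(BJ)/def2-TZVP//B3LYP-D3(BJ)/def2-SVP in the gas phase. For product against reactants it has a -51.8 kcal/mol reaction energy in electronic energy between the separate, relaxed molecules of the two sides at PBE0-D3(BJ)/def2-TZVP//B3LYP-D3(BJ)/def2-SVP in the gas phase. Against the geometry's own level, going from B3LYP-D3(BJ)/def2-SVP to PBE0-D3(BJ)/def2-TZVP//B3LYP-D3(BJ)/def2-SVP, in electronic energy in the gas phase, raises the barrier, counted from the separated molecules, by 1.7 kcal/mol.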